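`[CH2:8]=[N+:1]=[N-:5].C1CC[C:3](C2CC2)=[CH:2]C1`

Notes to self: one saddle point, several barriers.

The ring to watch has five atoms: C8, N1, N5, C2 and C3. Drawn out, the step is `[CH2:8]=[N+:1]=[N-:5].C1CC[C:3](C2CC2)=[CH:2]C1>>C1CC[C@@:3]2(C3CC3)[CH2:8][N:1]=[N:5][C@H:2]2C1`. The step drawn here, read from left to right, is a 1,3-dipolar cycloaddition of a diazo compound to an alkene. C8 is the methylene end of the diazo partner, N1 is its middle nitrogen with the formal plus charge, and N5 is its terminal nitrogen with the formal minus charge. In the six-membered ring of the other partner, C3 carries the cyclopropyl group and C2 carries a hydrogen. Reading across the arrow, C8-C3 forms and N5-C2 forms. C8-N1 drops to a single bond, and C3-C2 drops to a single bond. The formal charges are gone on the right.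

So what is "the barrier" of this one saddle point? How high is it, from where is it counted, and how far does the number move with the method and with the surroundings?

Convention for these notes: what follows is electronic energy at ωB97M-V/def2-TZVP on geometries from B3LYP-D3(BJ)/def2-SVP in the gas phase, with each barrier counted from the separated molecules, wherever nothing else is named. On that footing, the calculation gives a 20.9 kcal/mol barrier in electronic energy above the separated molecules at ωB97M-V/def2-TZVP//B3LYP-D3(BJ)/def2-SVP in the gas phase.

That count starts from two molecules apart. The partners can also meet in a complex on the way to the saddle point, and the count can start there instead. From the complex, the same saddle point stands at a 25.2 kcal/mol barrier in electronic energy above the complex of the two partners at ωB97M-V/def2-TZVP//B3LYP-D3(BJ)/def2-SVP in the gas phase.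

How far apart do the two zeros lie? Counted from the complex of the two partners the barrier in electronic energy at B3LYP-D3(BJ)/def2-SVP in the gas phase is 5.8 kcal/mol higher than counted from the separated molecules. Keep basis-set superposition in mind: with a double-zeta basis, partners that sit close use each other's basis functions, so the complex and the saddle point both come out a few kcal/mol too low relative to the separated molecules.

Now hold the structures still and change the method. What does each one give? Keeping the structures of the saddle point and of the minima on both sides as B3LYP-D3(BJ)/def2-SVP gave them, the barrier in electronic energy above the separated molecules in the gas phase is 17.0 kcal/mol at B3LYP-D3(BJ)/def2-SVP, 18.5 kcal/mol at M06-2X/6-31G(d), 22.7 kcal/mol at M06-2X/def2-TZVP and 20.9 kcal/mol at ωB97M-V/def2-TZVP. Two of these are worth noting as shifts. With B3LYP-D3(BJ)/def2-SVP as the reference, M06-2X/6-31G(d)//B3LYP-D3(BJ)/def2-SVP gives a barrier, counted from the separated molecules, that is 1.5 kcal/mol higher, in electronic energy in the gas phase. Likewise, with B3LYP-D3(BJ)/def2-SVP as the reference, M06-2X/def2-TZVP//B3LYP-D3(BJ)/def2-SVP gives a barrier, counted from the separated molecules, that is 5.7 kcal/mol higher, in electronic energy in the gas phase.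

Last question on the barrier: what does a continuum around the molecules do to it? Going from the gas phase to a conductor-like polarizable continuum model of acetonitrile at B3LYP-D3(BJ)/def2-SVP, in electronic energy, moves the barrier, counted from the separated molecules, by 0.8 kcal/mol: the two values count as about the same. With the second model of that medium, going from the gas phase to the SMD (solvation model based on density) continuum model of acetonitrile at B3LYP-D3(BJ)/def2-SVP, in electronic energy, moves the barrier, counted from the separated molecules, by 0.4 kcal/mol: the two values count as about the same. Now the other medium. Going from the gas phase to a conductor-like polarizable continuum model of toluene at B3LYP-D3(BJ)/def2-SVP, in electronic energy, moves the barrier, counted from the separated molecules, by 0.5 kcal/mol: the two values count as about the same. Its second model completes the set: going from the gas phase to the SMD (solvation model based on density) continuum model of toluene at B3LYP-D3(BJ)/def2-SVP, in electronic energy, moves the barrier, counted from the separated molecules, by 0.5 kcal/mol: the two values count as about the same.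

Where does the step lead? The product is `C1CC[C@@:3]2(C3CC3)[CH2:8][N:1]=[N:5][C@H:2]2C1`, in which C8, N1, N5, C2 and C3 make up a five-membered ring sharing the C3-C2 bond with the six-membered ring.

The step has a reaction energy that comes to -23.9 kcal/mol in electronic energy between the minima at the two ends of the path at B3LYP-D3(BJ)/def2-SVP in the gas phase.

The path shows a reaction energy that comes to -31.6 kcal/mol in electronic energy between the minima at the two ends of the path at ωB97M-V/def2-TZVP//B3LYP-D3(BJ)/def2-SVP in the gas phase.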